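`F[C:4]1=[C:3](Cl)[CH2:6][C:8](=[O:7])[CH2:2]1>>[O+:7]#[C-:8].F[C:4](=[CH2:2])[C:3](Cl)=[CH2:6]`

`Cl[C:4]1=[C:3](Cl)[CH2:6][C:8](=[O:7])[CH2:2]1>>[O+:7]#[C-:8].Cl[C:4](=[CH2:2])[C:3](Cl)=[CH2:6]`

As drawn, from left to right, either reaction is a cheletropic loss of carbon monoxide from a cyclic ketone to a diene.

The one change between the two structures is the group on C4: a fluorine in the fluoro member, a chlorine in the chloro member. Everything else is drawn alike. Each starting material is a five-membered ring ketone in which C8 carries the carbonyl oxygen O7 and is flanked by two methylene carbons, C2 and C6. C3 and C4 make up the ring's double bond, and C3 carries a chlorine in both members. In both reactions, C2-C8 and C6-C8 break, and C8 leaves with O7. C2-C4 and C3-C6 each rise to a double bond, C8-O7 rises to a triple bond, and C4-C3 drops to a single bond. C4 stands next to C2, one of the two carbons that lose their bond to C8. The products are carbon monoxide and an open-chain diene with methylene ends at C2 and C6.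

A gap is called only where it is larger than 1.0 kcal/mol; the zero of both barriers is the reactant at its lowest located minimum; the kind of energy and the medium stay the same throughout: electronic energy, in the gas phase; each structure is the one optimised at B3LYP-D3(BJ)/def2-SVP, whatever the level of its energy. At B3LYP-D3(BJ)/def2-SVP, the fluoro member has a barrier of 53.9 kcal/mol and the chloro member one of 55.7 kcal/mol; between the two lies a gap of 1.8 kcal/mol, the fluoro member being the lower. The fluoro member's barrier stands at 56.5 kcal/mol and the chloro member's at 58.1 kcal/mol at ωB97M-V/def2-TZVP: the two lie 1.6 kcal/mol apart, and the fluoro member has the lower barrier. From B3LYP-D3(BJ)/def2-SVP to ωB97M-V/def2-TZVP the fluoro member's barrier moves by +2.6 kcal/mol and the chloro member's by +2.4 kcal/mol; with its sign, as the chloro member's barrier less the fluoro member's, the gap reads +1.8 kcal/mol and then +1.6 kcal/mol: a move of 0.2 kcal/mol. With 320 pairs of 264 reactions of this class counted, by size, the median move is 2.5 kcal/mol for a barrier and 0.4 kcal/mol for a gap, and eight gaps of ten move by 0.8 kcal/mol or less; 131 of the pairs have a gap that is called at B3LYP-D3(BJ)/def2-SVP: at ωB97M-V/def2-TZVP the order is kept in 107 of these, turned round in none and too close to call in 24; this pair is among those counted. Should a further pair of this class come up, the gap at B3LYP-D3(BJ)/def2-SVP stands for the gap at ωB97M-V/def2-TZVP, give or take 0.8 kcal/mol in eight cases of ten; against a gap's 0.4 kcal/mol, a barrier's own median move is 2.5 kcal/mol: twice as much or more; these numbers are on the change of level alone, not on how true either level is. This pair's own move of the gap, 0.2 kcal/mol, lies within the 0.8 kcal/mol that covers eight cases of ten; the fluoro member has the lower barrier at B3LYP-D3(BJ)/def2-SVP and at ωB97M-V/def2-TZVP alike: the order holds.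

How often such an estimate holds was counted on some computed cases of the class; for further cases it may hold less often.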